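Both reactions bring a four-carbon diene and the nitrogen-oxygen double bond of `CN=O` into one ring. In the methyl member the diene is `C=CC(=C)C`, in the trifluoromethyl member it is `C=CC(=C)C(F)(F)F`. The whole change, with labels, reads `C[C:8]([CH:3]=[CH2:7])=[CH2:6].C[N:9]=[O:2]>>C[C:8]1=[CH:3][CH2:7][N:9](C)[O:2][CH2:6]1`. C7-N9 forms and C6-O2 forms, and the product is a ring of six atoms. The group that varies stands on C8, an inner carbon of the diene. C8 itself takes up no new bond. It is joined to C6, the methylene end that bonds to O2, and to C3.

What would the exchange of the group do to the barrier? The forecaster reasoned that electron density would flow from the diene into the nitroso partner. It reasoned that a methyl group on C8 would enrich the diene and that a trifluoromethyl group would deplete it. The forecaster judged that the size of the two groups should decide nothing. The forecaster expected the methyl member to have the lower barrier, by a clear margin.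

A word on the energies: barriers are counted from the separated molecules; unless something else is named they are given in electronic energy, in the gas phase, at ωB97M-V/def2-TZVP//B3LYP-D3(BJ)/def2-SVP. The members are compared by their exo transition states, and the endo ones are left out. On the order of the two barriers, the blind forecast that the methyl member would have the lower barrier does not hold: the barrier in electronic energy above the separated molecules at ωB97M-V/def2-TZVP//B3LYP-D3(BJ)/def2-SVP in the gas phase for the trifluoromethyl member, 20.9 kcal/mol, is lower than that for the methyl member, 22.5 kcal/mol. The blind forecast of 4.0 kcal/mol for the gap by which the methyl member would lie below the other, both barriers taken in electronic energy above the separated molecules at ωB97M-V/def2-TZVP//B3LYP-D3(BJ)/def2-SVP in the gas phase, came out 5.6 kcal/mol too large. From one member to the other, the barrier in electronic energy above the separated molecules at ωB97M-V/def2-TZVP//B3LYP-D3(BJ)/def2-SVP in the gas phase of the trifluoromethyl member lies 1.6 kcal/mol below that of the methyl member.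

How do the two new bonds stand at the saddle point? Here bond orders are Wiberg bond orders in the IAO basis and charges are IAO charges, at B3LYP-D3(BJ)/def2-SVP. In the calculation, C7-N9 is further along than C6-O2 at the transition state of the methyl member, and at the transition state of the trifluoromethyl member, C7-N9 is further along than C6-O2. As to its place on the path, the transition state is early in both members.

How evenly do the bonds change? The optimised structures show a synchronicity of 0.76 at the transition state of the methyl member and a synchronicity of 0.71 at the transition state of the trifluoromethyl member.

Which quantities stay put when the group is exchanged? The computed values say that the two members are about the same in the mean share of their change in bond order that the two forming bonds have made, the charge on C7, the charge on C6 and the charge on O2, all at the transition state. For the nitrogen atom, the charge on N9 at the transition state of the methyl member, 0.05 e, is more negative than that at the transition state of the trifluoromethyl member, 0.08 e.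

Where does each step end? On the product side, the reaction energy in electronic energy between the separate, relaxed molecules of the two sides at ωB97M-V/def2-TZVP//B3LYP-D3(BJ)/def2-SVP in the gas phase for the trifluoromethyl member, -37.8 kcal/mol, is lower than that for the methyl member, -35.8 kcal/mol.

What remains is the barrier at the level of the geometries themselves: the barrier in electronic energy above the separated molecules at B3LYP-D3(BJ)/def2-SVP in the gas phase for the methyl member, 12.1 kcal/mol, is higher than that for the trifluoromethyl member, 10.7 kcal/mol.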